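`CC(C)(C)[C:8]#[N+:5][N-:9]C.C[C:2]#[C:7]C(F)F`

What barrier and what reaction energy does this saddle point carry at each level of theory, and how far does each level stand from the level of its own optimisation?

The ring of atoms in which the bonds change has five atoms at the saddle point, C8, N5, N9, C2 and C7, in the step `CC(C)(C)[C:8]#[N+:5][N-:9]C.C[C:2]#[C:7]C(F)F>>CC(C)(C)[c:8]1[n:5][n:9](C)[c:2](C)[c:7]1C(F)F`. As drawn, from left to right, this step is a 1,3-dipolar cycloaddition of a nitrile imine to an alkyne. In `C[N-:9][N+:5]#[C:8]C(C)(C)C`, C8 bears the tert-butyl group and a triple bond to N5, N5 carries the positive formal charge, and N9 carries the negative formal charge and a methyl group. In `C[C:2]#[C:7]C(F)F`, a triple bond joins C2, which bears a methyl group, to C7, which bears the difluoromethyl group. Two bonds form: C8-C7 and N9-C2. The saddle point and the minima on both sides were optimised at B3LYP-D3(BJ)/def2-SVP, and every other level is a single point on those structures.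

Two questions are open. How high is the barrier at each level? What shift separates each of the other levels from the geometry's own?

Barriers are counted from the complex of the two partners; unless something else is named they are given in electronic energy, in the gas phase, at B3LYP-D3(BJ)/def2-SVP. On that footing the step has a barrier above the complex of the two partners, in electronic energy at B3LYP-D3(BJ)/def2-SVP in the gas phase that comes to 9.5 kcal/mol. Among the single points, the first level gives a barrier above the complex of the two partners, in electronic energy at PBE0-D3(BJ)/def2-SVP//B3LYP-D3(BJ)/def2-SVP in the gas phase that comes to 8.8 kcal/mol. The next pair begins with a barrier above the complex of the two partners, in electronic energy at ωB97X-D/def2-SVP//B3LYP-D3(BJ)/def2-SVP in the gas phase that comes to 11.5 kcal/mol. Its partner gives a barrier above the complex of the two partners, in electronic energy at ωB97X-D/6-311+G(d,p)//B3LYP-D3(BJ)/def2-SVP in the gas phase that comes to 11.6 kcal/mol. The last pair begins with a barrier above the complex of the two partners, in electronic energy at M06-2X/6-31G(d)//B3LYP-D3(BJ)/def2-SVP in the gas phase that comes to 9.9 kcal/mol. Its partner gives a barrier above the complex of the two partners, in electronic energy at M06-2X/6-311+G(d,p)//B3LYP-D3(BJ)/def2-SVP in the gas phase that comes to 10.6 kcal/mol.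

Now the far end of the path, in the same order of levels. The step has a -103.8 kcal/mol reaction energy between the minima at the two ends of the path, in electronic energy at B3LYP-D3(BJ)/def2-SVP in the gas phase. The first single point gives a -115.1 kcal/mol reaction energy between the minima at the two ends of the path, in electronic energy at PBE0-D3(BJ)/def2-SVP//B3LYP-D3(BJ)/def2-SVP in the gas phase. Next comes a -114.0 kcal/mol reaction energy between the minima at the two ends of the path, in electronic energy at ωB97X-D/def2-SVP//B3LYP-D3(BJ)/def2-SVP in the gas phase. Then the calculation has a -107.1 kcal/mol reaction energy between the minima at the two ends of the path, in electronic energy at ωB97X-D/6-311+G(d,p)//B3LYP-D3(BJ)/def2-SVP in the gas phase. The following entry is a -111.2 kcal/mol reaction energy between the minima at the two ends of the path, in electronic energy at M06-2X/6-31G(d)//B3LYP-D3(BJ)/def2-SVP in the gas phase. The series closes with a -105.8 kcal/mol reaction energy between the minima at the two ends of the path, in electronic energy at M06-2X/6-311+G(d,p)//B3LYP-D3(BJ)/def2-SVP in the gas phase.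

That leaves the shifts of the barrier, level by level. To begin, in electronic energy in the gas phase, the change from B3LYP-D3(BJ)/def2-SVP to PBE0-D3(BJ)/def2-SVP//B3LYP-D3(BJ)/def2-SVP moves the barrier, counted from the complex of the two partners, by 0.7 kcal/mol, which counts as about the same. Next in the order, in electronic energy in the gas phase, the change from B3LYP-D3(BJ)/def2-SVP to ωB97X-D/def2-SVP//B3LYP-D3(BJ)/def2-SVP raises the barrier, counted from the complex of the two partners, by 2.0 kcal/mol. With the partner of that level, in electronic energy in the gas phase, the change from B3LYP-D3(BJ)/def2-SVP to ωB97X-D/6-311+G(d,p)//B3LYP-D3(BJ)/def2-SVP raises the barrier, counted from the complex of the two partners, by 2.1 kcal/mol. Turning to the last pair, in electronic energy in the gas phase, the change from B3LYP-D3(BJ)/def2-SVP to M06-2X/6-31G(d)//B3LYP-D3(BJ)/def2-SVP moves the barrier, counted from the complex of the two partners, by 0.4 kcal/mol, which counts as about the same. Finally, in electronic energy in the gas phase, the change from B3LYP-D3(BJ)/def2-SVP to M06-2X/6-311+G(d,p)//B3LYP-D3(BJ)/def2-SVP raises the barrier, counted from the complex of the two partners, by 1.1 kcal/mol.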